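What does this step do to its atoms, and how far does its barrier depend on the calculation behind it: `COc1ccc(/[CH:7]=[CH:1]/[CH2:9][S:3][C:8]#[N:4])cc1>>COc1ccc([C@H:7]([CH:1]=[CH2:9])[N:4]=[C:8]=[S:3])cc1`?

Start with the left-hand structure and the groups at its reacting atoms. C7 bears one hydrogen and a benzene ring, and that ring carries a methoxy group para to C7. C7 is double-bonded to C1, which bears one hydrogen, and the two chain bonds on this double bond stand trans as drawn. C1 is joined to C9, a methylene carbon. C9 bears S3, and S3 is joined to C8, the carbon of a cyano group whose other atom is N4. The reactant is therefore a three-carbon allyl chain with the benzene ring at one end and the thiocyanate group at the other. The step drawn here, read from left to right, is a [3,3]-sigmatropic rearrangement of an allylic cyanate or thiocyanate to an isocyanate or isothiocyanate.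

Now take the bonds one at a time. The new bond is N4-C7: the nitrogen end of the cyano group closes onto the carbon that bears the benzene ring. S3-C9 breaks, and sulfur leaves the methylene carbon. C1-C7 drops to a single bond and C9-C1 rises to a double bond. N4-C8 goes from a triple to a double bond, and C8-S3 rises to a double bond. At the saddle point, the reacting atoms N4, C8, S3, C9, C1 and C7 form a ring of six atoms. The product is an isothiocyanate: C7 now bears N4, the benzene ring, a vinyl group and its hydrogen, and is drawn as a stereocentre.

The geometries come from B3LYP-D3(BJ)/def2-SVP; the barriers, electronic energies in the gas phase, count from the reactant at its lowest located minimum. 18.7 kcal/mol at B3LYP/def2-SVP, 16.7 kcal/mol at B3LYP-D3(BJ)/def2-SVP: this step's barrier moves by -2.0 kcal/mol between the two. For that change the class's median is -1.8 kcal/mol over 165 steps computed alike; eight of ten lie between -2.7 kcal/mol and -0.8 kcal/mol; this step lies inside that span. For a next step of this class computed alike: add the class's median to the barrier at B3LYP/def2-SVP and allow for 1.0 kcal/mol: so near the sum came to the barrier at B3LYP-D3(BJ)/def2-SVP in eight of ten or more of these steps. For this step the sum is 16.9 kcal/mol and the barrier at B3LYP-D3(BJ)/def2-SVP 16.7 kcal/mol: 0.2 kcal/mol apart, within the allowance. This step's barrier is better taken from ωB97M-V/def2-TZVP, which on the same geometries gives 25.1 kcal/mol.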